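Each reacting carbon in this case carries a group of its own, as the drawn reaction `CC(=O)[C:1]#[N+:9][S-:3].CC[C:5]#[C:4]C(=O)OC>>CC[c:5]1[s:3][n:9][c:1](C(C)=O)[c:4]1C(=O)OC` makes plain. On the left, C1 bears an acetyl group and is joined to N9, which carries the formal positive charge, while S3 at the end of the chain carries the formal negative charge. In the alkyne, C4 bears the methyl ester group and C5 an ethyl group. On the right, these atoms stand in a five-membered ring with S3 bonded to N9, and the three groups remain on their carbons. Two bonds form: C1-C4 and S3-C5. As drawn, from left to right, this step is a 1,3-dipolar cycloaddition of a nitrile sulfide to an alkyne.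

The structures fix which atoms join. What they leave open is energy. The saddle point and the minima on both sides were optimised at B3LYP-D3(BJ)/def2-SVP, and every other level named below is a single point on those geometries. Two questions arise. How high is the barrier at each level? And how far does that number differ from the value at the level of the geometry?

Energies are given in electronic energy at B3LYP-D3(BJ)/def2-SVP in the gas phase, unless something else is named, and a barrier is counted from the separated molecules. The starting point for the comparison is a 2.9 kcal/mol barrier in electronic energy above the separated molecules at B3LYP-D3(BJ)/def2-SVP in the gas phase. Next comes a 7.2 kcal/mol barrier in electronic energy above the separated molecules at M06-2X/def2-TZVP//B3LYP-D3(BJ)/def2-SVP in the gas phase. The single point for the following level gives a 4.8 kcal/mol barrier in electronic energy above the separated molecules at PBE0-D3(BJ)/def2-TZVP//B3LYP-D3(BJ)/def2-SVP in the gas phase. For the same structures, the calculation yields a 5.2 kcal/mol barrier in electronic energy above the separated molecules at ωB97M-V/def2-TZVP//B3LYP-D3(BJ)/def2-SVP in the gas phase. The series closes with a 9.0 kcal/mol barrier in electronic energy above the separated molecules at ωB97X-D/def2-TZVP//B3LYP-D3(BJ)/def2-SVP in the gas phase.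

Now the other end of the step, the product set against the separated reactants. The level of the geometry gives a -86.5 kcal/mol reaction energy in electronic energy between the separate, relaxed molecules of the two sides at B3LYP-D3(BJ)/def2-SVP in the gas phase. Single points on those minima give a -87.2 kcal/mol reaction energy in electronic energy between the separate, relaxed molecules of the two sides at M06-2X/def2-TZVP//B3LYP-D3(BJ)/def2-SVP in the gas phase. Next stand a -94.1 kcal/mol reaction energy in electronic energy between the separate, relaxed molecules of the two sides at PBE0-D3(BJ)/def2-TZVP//B3LYP-D3(BJ)/def2-SVP in the gas phase and a -94.0 kcal/mol reaction energy in electronic energy between the separate, relaxed molecules of the two sides at ωB97M-V/def2-TZVP//B3LYP-D3(BJ)/def2-SVP in the gas phase. The series ends with a -89.8 kcal/mol reaction energy in electronic energy between the separate, relaxed molecules of the two sides at ωB97X-D/def2-TZVP//B3LYP-D3(BJ)/def2-SVP in the gas phase.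

The discussion now returns to the barriers alone, and to this one saddle point. Which of these levels comes closest to the true barrier is a question that these calculations leave open. The shifts come in the same order. In electronic energy in the gas phase, the change from B3LYP-D3(BJ)/def2-SVP to M06-2X/def2-TZVP//B3LYP-D3(BJ)/def2-SVP raises the barrier, counted from the separated molecules, by 4.3 kcal/mol. For the next level, in electronic energy in the gas phase, the change from B3LYP-D3(BJ)/def2-SVP to PBE0-D3(BJ)/def2-TZVP//B3LYP-D3(BJ)/def2-SVP raises the barrier, counted from the separated molecules, by 1.9 kcal/mol. The third single point stands as follows: in electronic energy in the gas phase, the change from B3LYP-D3(BJ)/def2-SVP to ωB97M-V/def2-TZVP//B3LYP-D3(BJ)/def2-SVP raises the barrier, counted from the separated molecules, by 2.3 kcal/mol. For the last of the series, in electronic energy in the gas phase, the change from B3LYP-D3(BJ)/def2-SVP to ωB97X-D/def2-TZVP//B3LYP-D3(BJ)/def2-SVP raises the barrier, counted from the separated molecules, by 6.1 kcal/mol.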